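`C/[N:4]=[C:6](C(F)(F)F)/[CH:8]=[CH:1]\[O:5][SiH:7](C)C>>C[N:4](/[C:6](C(F)(F)F)=[CH:8]\[CH:1]=[O:5])[SiH:7](C)C`

`C/[N:4]=[C:6](CC#N)/[CH:8]=[CH:1]\[O:5][SiH:7](C)C>>C[N:4](/[C:6](CC#N)=[CH:8]\[CH:1]=[O:5])[SiH:7](C)C`

The two reactions shown share their class: either one, taken from left to right as drawn, is a 1,5-shift of a silyl group from oxygen to nitrogen.

Both reactions share one chain of five atoms, N4, C6, C8, C1 and O5, with a methyl group on N4 and a dimethylsilyl group built around Si7. On the left-hand side of the trifluoromethyl member and of the cyanomethyl member alike, Si7 is bonded to O5 at one end of the chain, and double bonds join N4 to C6 and C8 to C1. On the right-hand side, Si7 stands on N4 at the other end of the chain, and C1 and O5 form an aldehyde group. The new bond on the right-hand side is N4-Si7, and the bond that is gone is O5-Si7. C6-C8 rises to a double bond, as does C1-O5; N4-C6 drops to a single bond, as does C8-C1. The one changed group stands on C6: a trifluoromethyl group in the trifluoromethyl member, and in the cyanomethyl member a cyanomethyl group, joined to C6 through its methylene carbon. It sits on C6 on both sides of each reaction. C6 is itself an atom whose bonds change, and it stands next to N4, one end of the new bond.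

Reactants and products keep the structures optimised at B3LYP-D3(BJ)/def2-SVP, where their harmonic frequencies are computed as well; two reaction energies within 1.0 kcal/mol of each other are too close to call; otherwise the more negative one is named as the lower; right-hand side less left-hand side, taken between the reactant and the product, each at its lowest located minimum: that is either member's reaction energy; the four reaction energies are computed at B3LYP-D3(BJ)/def2-SVP for the gas phase; in the free energies the temperature is 298.15 K and each molecule is an ideal gas at 1 atm. The trifluoromethyl member's reaction energy in electronic energy amounts to 0.3 kcal/mol, the cyanomethyl member's to 2.0 kcal/mol, so that the trifluoromethyl member lies 1.7 kcal/mol lower. For the reaction energy in free energy the calculation returns 2.8 kcal/mol for the trifluoromethyl member and 4.4 kcal/mol for the cyanomethyl member: the trifluoromethyl member is lower in reaction energy by 1.6 kcal/mol. The difference, the cyanomethyl member's reaction energy less the trifluoromethyl member's, is what a formal exchange would cost or give: the cyanomethyl member's reaction forwards together with the trifluoromethyl member's backwards. The step from electronic energy to free energy changes the reaction energy of the trifluoromethyl member by +2.5 kcal/mol and that of the cyanomethyl member by +2.4 kcal/mol; that takes the difference from +1.7 kcal/mol to +1.6 kcal/mol: a change of 0.1 kcal/mol. In this class, where 32 pairs of 35 reactions are counted, a pair's difference changes by a median of 0.2 kcal/mol, against 1.3 kcal/mol for a reaction energy alone, both as sizes; in eight pairs out of ten the change is 0.6 kcal/mol or less; 20 pairs can be ranked in electronic energy, and in free energy the ranking is unchanged in 17, reversed in none and lost, as too close, in 3; the pairs counted for the class include this pair. For one more pair from the class, carry the difference in electronic energy over unchanged; eight times out of ten the difference in free energy lies within 0.6 kcal/mol of that; the ranking is kept in 17 of 20 ranked pairs; a difference changes by 0.2 kcal/mol in the median, a reaction energy on its own shifts by 1.3 kcal/mol: at least twice as much; what is measured is the change of the kind of energy, not the error of the harmonic treatment. In this pair the difference changes by 0.1 kcal/mol, within the rule's 0.6 kcal/mol; the ranking is the same both times: the trifluoromethyl member lies lower in electronic energy and in free energy.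

How often such an estimate holds was counted on some computed cases of the class; for further cases it may hold less often.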